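`[CuH:3]<-1(<-[C:5]2N(c3c(C)cc(cc3C)C)CCN2c2c(cc(cc2C)C)C)<-[CH:2](C(=O)N[C@H]2C[C@H](C2)COc2cc(ccc2)C(F)(F)F)=[CH2:4]1`

We begin with the organic partner, an acrylamide whose alkene carbons C2 and C4 both sit side-on on Cu3. The amide carbonyl hangs on C2, and the amide nitrogen carries a cyclobutane ring that ends in a trifluoromethylphenoxymethyl group. We put the whole step on the board: `[CuH:3]<-1(<-[C:5]2N(c3c(C)cc(cc3C)C)CCN2c2c(cc(cc2C)C)C)<-[CH:2](C(=O)N[C@H]2C[C@H](C2)COc2cc(ccc2)C(F)(F)F)=[CH2:4]1>>[Cu:3]([C@@H:2]([CH3:4])C(N[C@H]1C[C@@H](COc2cccc(c2)C(F)(F)F)C1)=O)<-[C:5]1N(c2c(cc(cc2C)C)C)CCN1c1c(C)cc(cc1C)C`

In kind, the step is an insertion of an alkene into a copper-hydrogen bond that leaves copper on the inner carbon. Cu3 also holds H3 directly. At the start Cu3 holds a dimesityl imidazolidinylidene carbene, and we take C5 as its carbene carbon, flanked by nitrogens in a five-membered ring. In the drawing C4-H3 forms while Cu3-H3 and Cu3-C4 break. In the drawing of the end, C4 has become a methyl group, and Cu3 still holds C5. This is a single step of the cycle, from a complex taken as already formed.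

We have some questions to settle before we read any values. Which way does the hydride add across C2-C4? The drawing fixed the direction of addition, the calculation did not find it, and the direction that puts Cu3 on C4 is not covered here. Is the alkene the first target of H3? Whether the hydride would take another group of the molecule first was not examined. Which spin state do we assign? The complex was treated as a singlet at all three points.

Both energies and geometries were taken from the neural network potential OrbMol v2; OrbMol v2 aims to copy ωB97M-V/def2-TZVPD, and a small network taught at this level on like steps corrected geometries and energies alike. We now follow the atoms around H3. Cu3-H3 is 1.55 Å at the start and 1.57 Å at the saddle. C4-H3 is 1.69 Å in the transition structure. At the start Cu3-C4 is 2.01 Å, at the transition state 1.98 Å, and C2-C4 is 1.39 Å at the start and 1.44 Å in the transition state. Cu3-C5 reads 1.92 Å at the saddle. Bond lengths at the end are left out, as too few were checked.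

We turn next to the energies. Values are gas-phase electronic energy, counted from the starting minimum. The forward step has a barrier that comes to 7.4 kcal/mol. A single initial conformer stands behind the barrier. The end lies 26.4 kcal/mol below the start, and our board also carries a return barrier of 33.8 kcal/mol. The electronic energies include no zero-point energy, and a hydrogen moves in this step.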